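`FC(F)[C@@:5]12O[C@@H:1]([CH:9]=[CH:2]1)[C:6](C(F)(F)F)=[C:7]2C(F)(F)F>>FC(F)[c:5]1o[cH:1][c:6](C(F)(F)F)[c:7]1C(F)(F)F.[CH:2]#[CH:9]`

`CC[C@:5]12O[C@H:1]([CH:9]=[CH:2]1)[C:6](C(F)(F)F)=[C:7]2C(F)(F)F>>CC[c:5]1o[cH:1][c:6](C(F)(F)F)[c:7]1C(F)(F)F.[CH:2]#[CH:9]`

Read from left to right, both reactions drawn here are of one class: each is a retro-Diels-Alder loss of an alkyne from a 7-oxanorbornadiene to a furan.

The single change between the two structures is the group on C5: the difluoromethyl member carries a difluoromethyl group there, and the ethyl member carries an ethyl group. Each reactant is a bicycle with two bridgehead carbons, C5 and C1, linked by three bridges: one oxygen atom, the two-carbon bridge C2=C9 and the two-carbon bridge C6=C7. C1 carries a hydrogen, C2 and C9 carry one hydrogen each, and C6 and C7 carry one trifluoromethyl group each. In both reactions C5-C2 breaks and C1-C9 breaks, and no bond forms between atoms that were not already joined. The two carbons C2 and C9 leave as acetylene, the product common to both members, and C9-C2 rises to a triple bond. The atoms left behind, O, C5, C7, C6 and C1, make up the five-membered ring of the furan. In this ring C5-C7 and C6-C1 each rise to a double bond, and C7-C6 drops to a single bond. The changed group sits directly on a reacting atom, the bridgehead C5, which loses a bond. The furan of each member keeps that group on C5, the hydrogen on C1 and the trifluoromethyl groups on C6 and C7.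

Both kinds of energy are computed on one set of geometries, optimised at B3LYP-D3(BJ)/def2-SVP, with the harmonic frequencies from there; two barriers that lie 1.0 kcal/mol or less apart count as too close to call; the barriers are given at B3LYP-D3(BJ)/def2-SVP, in the gas phase, all of them; for either member a barrier is the height above the reactant at its lowest located minimum; the free energies are for 298.15 K, each molecule taken as an ideal gas at 1 atm.

In electronic energy the barrier is 37.0 kcal/mol for the difluoromethyl member and 35.2 kcal/mol for the ethyl member: the two lie 1.8 kcal/mol apart, and the ethyl member has the lower barrier.

In free energy the calculation gives 33.4 kcal/mol for the difluoromethyl member and 31.1 kcal/mol for the ethyl member, a gap of 2.3 kcal/mol with the ethyl member as the lower.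

From electronic energy to free energy the difluoromethyl member's barrier moves by -3.6 kcal/mol and the ethyl member's by -4.1 kcal/mol; the gap between the two, counted as the ethyl member's barrier less the difluoromethyl member's, changes from -1.8 kcal/mol to -2.3 kcal/mol, by 0.5 kcal/mol.

Across 202 counted pairs of 157 reactions in this class, a barrier's move has a median size of 3.7 kcal/mol, a gap's move one of 0.2 kcal/mol, and eight of ten gaps move by no more than 0.5 kcal/mol; where the gap is called in electronic energy, in 95 pairs, the order holds in free energy in 82, turns in none and is too close to call in 13; the count takes in this pair too.

With a further pair of the class in view, carry the gap over from electronic energy to free energy unchanged and allow 0.5 kcal/mol, which covers eight cases of ten; a single barrier is another matter: its median move, 3.7 kcal/mol, is at least twice the gap's, 0.2 kcal/mol; these numbers are on the change of the kind of energy alone, not on how true the harmonic treatment is.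

This pair's own move of the gap, 0.5 kcal/mol, lies within the 0.5 kcal/mol that covers eight cases of ten; and the order stands: the lower barrier is the ethyl member's in electronic energy and in free energy.

How often such an estimate holds was counted on some computed cases of the class; for further cases it may hold less often.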